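The first partner, `C1CC[S:5]CC1`, is a saturated six-membered ring with one sulfur. That sulfur, S5, sits between two methylene groups. The second partner, `C=CC[CH2:6][F:2]`, is a four-carbon chain. Its end carbon C6 carries F2, and the next carbon along is a methylene group that leads to a terminal double bond.

The two sides of the step are `C1CC[S:5]CC1.C=CC[CH2:6][F:2]>>C=CC[CH2:6][S+:5]1CCCCC1.[F-:2]`. The step drawn here, read from left to right, is a bimolecular alkylation of a sulfide by an alkyl halide to a sulfonium salt. Reading the two sides, S5-C6 forms and C6-F2 breaks.

From the structures one would expect the sulfur to attack C6 from the side opposite to F2. The forecaster reasoned that fluoride would be a poor leaving group, and that its strong, short bond to carbon would give way reluctantly. It expected the leaving group and the charge separation from two neutral partners to govern the barrier. The forecaster judged that a poor leaving group and a moderate nucleophile should make the transition state late. It expected C6-F2 to change earlier than S5-C6. The forecaster pictured a single transition state with no intermediate, so the path should run in one stage.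

For what follows, energies are given in electronic energy at B3LYP-D3(BJ)/ma-def2-SVP (with p functions on hydrogen) in a conductor-like polarizable continuum model of acetonitrile, unless something else is named, and a barrier is counted from the complex of the two partners; the geometries were optimised in that medium too. Bond orders are Wiberg bond orders in the IAO basis.

The atoms to watch are S5, C6 and F2: 2% into the stretch of the path in which the bonds change, the electronic energy at B3LYP-D3(BJ)/ma-def2-SVP (with p functions on hydrogen) in a conductor-like polarizable continuum model of acetonitrile stands at 10.8 kcal/mol above the complex of the two partners; S5-C6 is 2.81 Å long (bond order 0.05), C6-F2 is 1.47 Å long (0.79).

Where does the transition state lie? The transition state lies at 52% of the stretch of the path in which the bonds change. The blind forecast that the transition state would be late does not hold: judged by how far the bond changes have come at the transition state, 57% on average (under 40% early, over 60% late), the transition state is central; the per cent of the stretch says where it lies on the way, which is another measure.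

How high is the pass? The calculation puts it at a barrier of 36.2 kcal/mol in electronic energy above the complex of the two partners at ωB97M-V/def2-TZVP//B3LYP-D3(BJ)/ma-def2-SVP (with p functions on hydrogen) in a conductor-like polarizable continuum model of acetonitrile. The path itself carries a barrier of 29.2 kcal/mol in electronic energy above the complex of the two partners at B3LYP-D3(BJ)/ma-def2-SVP (with p functions on hydrogen) in a conductor-like polarizable continuum model of acetonitrile. The blind forecast of 30.0 kcal/mol for the barrier in electronic energy above the complex of the two partners at B3LYP-D3(BJ)/ma-def2-SVP (with p functions on hydrogen) in a conductor-like polarizable continuum model of acetonitrile lies 0.8 kcal/mol over the calculated value and counts as a hit.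

Each changing bond has its own mark on the path: C6-F2 reaches half of its change at 41% of the stretch of the path in which the bonds change, and S5-C6 reaches half of its change at 52% of that stretch. As for the sequence, the blind forecast that C6-F2 would change before S5-C6 along the path has the numbers leaning in its favour: they put C6-F2 ahead, though not by enough on every measure for a firm call.

How many stages does the path have? The forecast that the path would run in one stage holds: the path has a single stage.

Look again at S5-C6 and C6-F2: 73% into the stretch of the path in which the bonds change, the electronic energy at B3LYP-D3(BJ)/ma-def2-SVP (with p functions on hydrogen) in a conductor-like polarizable continuum model of acetonitrile stands at 25.4 kcal/mol above the complex of the two partners; S5-C6 is 2.16 Å long (bond order 0.72), C6-F2 is 2.24 Å long (0.13). The point at 73% of that stretch is not the path's end: its energy stands 14.0 kcal/mol above the minimum at the product end of the path. The calculation finds a reaction energy of 11.4 kcal/mol in electronic energy between the minima at the two ends of the path at B3LYP-D3(BJ)/ma-def2-SVP (with p functions on hydrogen) in a conductor-like polarizable continuum model of acetonitrile.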